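Start with what sits on the reacting atoms in `FC(F)(F)C(F)(F)[C:4](COC/[CH:2]=[CH:8]/[CH:3]=[CH2:1])=[CH2:9]>>FC(F)(F)C(F)(F)[C@:4]12COC[C@H:2]1[CH:8]=[CH:3][CH2:1][CH2:9]2`. C4 carries the pentafluoroethyl group and, through its double bond, the methylene end C9. Its third neighbour is a methylene that leads through the ether oxygen and a second methylene to C2. C2 holds that tether and a hydrogen, and it stands at one end of the conjugated chain C2, C8, C3, C1, with the methylene end C1 at the other. Two bonds form, C1-C9 and C2-C4. C3-C8 rises to a double bond. C1-C3 drops to a single bond, C8-C2 drops to a single bond and C9-C4 drops to a single bond. The product as drawn has two rings: a six-membered all-carbon ring through C1, C3, C8, C2, C4 and C9, and a five-membered ring that holds the oxygen.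

As drawn, from left to right, this step is an intramolecular Diels-Alder reaction.

The saddle point and the minima on both sides were optimised at B3LYP-D3(BJ)/def2-SVP, and each other level here is a single point on those geometries. At this saddle point the two rings meet at a reacting carbon-carbon bond, and the ring fusion is cis. Questions for later me: how high is the barrier at each level, what does the reaction energy come to, and how far does each level stand from the geometry's own?

What follows is electronic energy at B3LYP-D3(BJ)/def2-SVP in the gas phase wherever nothing else is named, with each barrier counted from the reactant at its lowest located minimum. The geometry's own level comes with a barrier in electronic energy above the reactant at its lowest located minimum at B3LYP-D3(BJ)/def2-SVP in the gas phase that comes to 18.9 kcal/mol. I take the remaining levels one functional after another, and within a functional one basis set after another. The opening single point carries a barrier in electronic energy above the reactant at its lowest located minimum at B3LYP/6-31G(d)//B3LYP-D3(BJ)/def2-SVP in the gas phase that comes to 26.0 kcal/mol. The next one has a barrier in electronic energy above the reactant at its lowest located minimum at M06-2X/6-31G(d)//B3LYP-D3(BJ)/def2-SVP in the gas phase that comes to 19.5 kcal/mol. The third shows a barrier in electronic energy above the reactant at its lowest located minimum at M06-2X/def2-TZVP//B3LYP-D3(BJ)/def2-SVP in the gas phase that comes to 24.6 kcal/mol. The closing single point gives a barrier in electronic energy above the reactant at its lowest located minimum at ωB97X-D/def2-TZVP//B3LYP-D3(BJ)/def2-SVP in the gas phase that comes to 26.7 kcal/mol.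

Now the two ends of the step, reactant against product, in the same order. The geometry's own level comes with a reaction energy of -38.8 kcal/mol in electronic energy between the separate, relaxed molecules of the two sides at B3LYP-D3(BJ)/def2-SVP in the gas phase. The opening single point has a reaction energy of -32.3 kcal/mol in electronic energy between the separate, relaxed molecules of the two sides at B3LYP/6-31G(d)//B3LYP-D3(BJ)/def2-SVP in the gas phase. The next one shows a reaction energy of -45.6 kcal/mol in electronic energy between the separate, relaxed molecules of the two sides at M06-2X/6-31G(d)//B3LYP-D3(BJ)/def2-SVP in the gas phase. The third carries a reaction energy of -37.7 kcal/mol in electronic energy between the separate, relaxed molecules of the two sides at M06-2X/def2-TZVP//B3LYP-D3(BJ)/def2-SVP in the gas phase. The closing one gives a reaction energy of -39.7 kcal/mol in electronic energy between the separate, relaxed molecules of the two sides at ωB97X-D/def2-TZVP//B3LYP-D3(BJ)/def2-SVP in the gas phase.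

Back to the saddle point, and to the distance of each single point from the geometry's own level, level by level. Going from B3LYP-D3(BJ)/def2-SVP to B3LYP/6-31G(d)//B3LYP-D3(BJ)/def2-SVP, in electronic energy in the gas phase, raises the barrier, counted from the reactant at its lowest located minimum, by 7.1 kcal/mol. Next, going from B3LYP-D3(BJ)/def2-SVP to M06-2X/6-31G(d)//B3LYP-D3(BJ)/def2-SVP, in electronic energy in the gas phase, moves the barrier, counted from the reactant at its lowest located minimum, by 0.6 kcal/mol, which counts as about the same. For the third single point, going from B3LYP-D3(BJ)/def2-SVP to M06-2X/def2-TZVP//B3LYP-D3(BJ)/def2-SVP, in electronic energy in the gas phase, raises the barrier, counted from the reactant at its lowest located minimum, by 5.7 kcal/mol. And for the closing one, going from B3LYP-D3(BJ)/def2-SVP to ωB97X-D/def2-TZVP//B3LYP-D3(BJ)/def2-SVP, in electronic energy in the gas phase, raises the barrier, counted from the reactant at its lowest located minimum, by 7.8 kcal/mol.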